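As a bench chemist I start with the frontier orbitals of the two molecules in `[CH:4]#[N+:3][CH2-:2].COC[C:6](C(F)F)=[O:9]>>COC[C@@:6]1(C(F)F)[CH:4]=[N:3][CH2:2][O:9]1`, and here partner A is `[CH:4]#[N+:3][CH2-:2]`, which bears C2, N3 and C4, and partner B is `COC[C:6](=[O:9])C(F)F`, which bears C6 and O9. One convention holds for all that comes: energies are given in free energy (harmonic, 1 M) at ωB97M-V/def2-TZVP//B3LYP-D3(BJ)/def2-SVP in the gas phase, unless something else is named, and a barrier is counted from the complex of the two partners. Partner A brings the HOMO of partner A at -5.8 eV at B3LYP-D3(BJ)/def2-SVP and the LUMO of partner A at -0.5 eV at B3LYP-D3(BJ)/def2-SVP. Partner B brings the HOMO of partner B at -7.5 eV at B3LYP-D3(BJ)/def2-SVP and the LUMO of partner B at -1.5 eV at B3LYP-D3(BJ)/def2-SVP. Which partner gives electrons to which? Pairing each filled orbital with the empty one across the way settles how the two line up: the gap from the HOMO of partner B to the LUMO of partner A at B3LYP-D3(BJ)/def2-SVP, 7.0 eV, is larger than the gap from the HOMO of partner A to the LUMO of partner B at B3LYP-D3(BJ)/def2-SVP, 4.3 eV.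

The step drawn here, read from left to right, is a 1,3-dipolar cycloaddition of a nitrile ylide to a carbonyl group.

Now the drawing itself. Partner A is a chain of three atoms. C2 is a methylene end with the formal negative charge, N3 carries the formal positive charge, and C4 bears one hydrogen and is triply bonded to N3. Partner B is a ketone. Its carbonyl carbon C6 carries a difluoromethyl group and a methoxymethyl group, and O9 is the carbonyl oxygen. Two bonds form, C4-C6 and C2-O9. The carbonyl bond C6-O9 drops to a single bond, and the triple bond N3-C4 drops to a double bond. The product is a five-membered ring holding one nitrogen and one oxygen, and the two side groups stay on their carbon.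

So the questions are plain ones. How long are the two new bonds at the saddle point? Do they grow at an equal pace, or does one run ahead? What does it cost to bend each partner into shape, and how high is the climb?

The optimised structure has C4-C6 at 2.14 Å and C2-O9 at 2.51 Å at the transition state. In the finished ring the same two bonds come out as a C4-C6 distance of 1.52 Å at the product end of the path and a C2-O9 distance of 1.43 Å.

To judge how far each bond has come, a word on the yardstick: the bond orders are of Wiberg's kind, in the IAO basis, at B3LYP-D3(BJ)/def2-SVP. The bond order of C2-O9 at the transition state, 0.14, is smaller than that of C4-C6, 0.32. In terms of progress, C4-C6 has made 30% of its change in bond order at the transition state, and C2-O9 has made 13% of its change in bond order. C4-C6 is further along than C2-O9 at the transition state. The carbonyl bond at that point shows a bond order of 1.63 for C6-O9 at the transition state. Where does this place the structure on the path? The saddle point is early.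

Next comes the price of getting the two molecules into that shape. The electronic distortion energy of partner A at B3LYP-D3(BJ)/def2-SVP in the gas phase, 7.4 kcal/mol, is smaller than that of partner B, 8.9 kcal/mol. Against that bill stands an electronic interaction energy of -21.8 kcal/mol between the two distorted partners at the transition state at B3LYP-D3(BJ)/def2-SVP in the gas phase.

Now the figure a chemist planning this step looks for. The climb comes out as a barrier of 4.6 kcal/mol in free energy (harmonic, 1 M) above the complex of the two partners at ωB97M-V/def2-TZVP//B3LYP-D3(BJ)/def2-SVP in the gas phase.

And where does the step end? The calculation closes the path with a reaction energy of -50.8 kcal/mol in free energy (harmonic, 1 M) between the minima at the two ends of the path at ωB97M-V/def2-TZVP//B3LYP-D3(BJ)/def2-SVP in the gas phase.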